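`[H]/N=C1/[CH-:6][C:9](C)(C)[N+:4]1=C`

Two methyl groups sit on C9, a methylene group is double-bonded to N4, and one hydrogen sits on C6 in the step `[H]/N=C1/[CH-:6][C:9](C)(C)[N+:4]1=C>>[H]/N=C(/[CH:6]=[C:9](C)C)[N:4]=C`. A carbon-nitrogen bond breaks and a carbon-carbon single bond becomes a double bond: this step and the other members of its class, steps that start from one molecule, taken from a public data set and computed anew, share this pattern of bonds. The class takes in which changing bonds share an atom and leaves out all else in a structure; in size the members go up to 10 non-hydrogen atoms. The reactant, `[H]/N=C1/[CH-:6][C:9](C)(C)[N+:4]1=C`, is a four-membered ring built from C6, C9, N4 and one unlabelled carbon. That unlabelled carbon is bonded to both C6 and N4, and it carries an exocyclic imino group with its hydrogen on nitrogen. C6 bears a formal negative charge. C9 is the ring carbon between C6 and N4, and it has no hydrogen. N4 bears a formal positive charge and has three neighbours: C9, the unlabelled ring carbon and the methylene carbon. The two formal charges stand on atoms one bond from C9. In the step, C9-N4 breaks and C9-C6 rises to a double bond. The product, `[H]/N=C(/[CH:6]=[C:9](C)C)[N:4]=C`, is an open chain with no formal charges. Its new double bond joins C6 to C9, and C9 now has no bond to nitrogen. N4 now has two neighbours, the unlabelled carbon and the methylene carbon. Both barriers count from the minimum at the reactant end of the path, at B3LYP-D3(BJ)/def2-SVP, with geometries and harmonic frequencies of that level, as an ideal gas at 298.15 K and 1 atm; in this class one molecule passes through the saddle point. A free energy of activation holds more than the electronic barrier: the changes in zero-point energy and thermal enthalpy, and the entropy change times minus the temperature. This step's barrier is 11.3 kcal/mol in electronic energy and 10.3 kcal/mol in free energy: a correction of -1.0 kcal/mol. Among 74 steps of this class the correction runs from -1.6 kcal/mol to -0.5 kcal/mol in four cases of five, with -1.0 kcal/mol as its median; the step told here lies inside that range. With 1.0 kcal/mol taken off, the electronic barrier met the barrier in free energy within 0.6 kcal/mol in at least four of five counted steps; the same serves for a further step of the class. Here: 10.3 kcal/mol with the median correction, 10.3 kcal/mol by the calculation: 0.0 kcal/mol apart, inside the margin.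

How often such an estimate holds was counted on some computed cases of the class; for further cases it may hold less often.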